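`C[C:8]1=[N+:7]([O-:3])CCC1.CO[C:9]#[C:5]C`

The ring of atoms in which the bonds change has five members, O3, N7, C8, C9 and C5, in the reaction `C[C:8]1=[N+:7]([O-:3])CCC1.CO[C:9]#[C:5]C>>CO[C:9]1=[C:5](C)[O:3][N:7]2CCC[C@:8]21C`. Three of them come from a cyclic nitrone: C8 is double-bonded to N7, N7 carries a formal positive charge, and O3, bound to N7, carries a formal negative charge. The nitrone's own ring has five atoms, closed from N7 to C8 by a chain of three methylene groups. C8 bears a methyl group and has no hydrogen. The other two atoms, C9 and C5, are the triple-bonded carbons of an alkyne. C9 bears a methoxy group through its oxygen, and C5 bears a methyl group. Two bonds form: C8-C9 joins the carbon end of the nitrone to the methoxy-bearing alkyne carbon, and O3-C5 joins the nitrone oxygen to the methyl-bearing alkyne carbon. In the same step, C8-N7 drops to a single bond and C9-C5 drops to a double bond. The product has one new ring of five atoms, and N7 and C8 belong to both rings; N7 and O3 are now formally neutral, and C8, now a stereocentre, bears four single bonds.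

We have computed 57 reactions of this reaction's class ourselves and counted them into a card (a summary in numbers, counted over reactions of one class); as drawn, each of them is a 1,3-dipolar cycloaddition of a nitrone to an alkyne; all of them pair a nitrone with a disubstituted alkyne. The setting: electronic energy, ωB97M-V/def2-TZVP//B3LYP-D3(BJ)/def2-SVP, the gas phase; a barrier is measured from the separated molecules. Half of the card's barriers lie under 12.0 kcal/mol, half over it; the middle eight tenths reach from 6.5 kcal/mol to 14.5 kcal/mol. On its own members, one left out at a time, the card's estimate errs by 2.3 kcal/mol on the mean and stays within two kcal/mol for 61% of them. Left out in its turn, this reaction is given 11.9 kcal/mol. The calculation on this reaction itself puts the barrier at 13.7 kcal/mol. The range of eight in ten of the card's barriers has this one inside it. Estimate and calculation lie 1.8 kcal/mol apart, the estimate too low; on the mean the card errs by 2.3 kcal/mol, so this miss is the smaller. At the saddle point, for C8-C9 the card's middle eight tenths run from 2.07 Å to 2.28 Å, the card's estimate is 2.20 Å, the calculated length 2.15 Å; for O3-C5 the card's middle eight tenths run from 2.02 Å to 2.32 Å, the card's estimate is 2.12 Å, the calculated length 2.20 Å.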